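Which of all the numbers quoted for this step is the barrier?

Look first at the drawing: `Fc1ccccc1[CH2:5][OH:1].C1CC1[N:8]=[CH2:7]>>Fc1ccccc1[CH:5]=[O:1].C1CC1[NH:8][CH3:7]`. C5 carries the oxygen O1, the hydrogen H5 and a phenyl ring with a fluorine ortho to C5. O1 carries the hydrogen H1. On the other side, N8 carries a cyclopropyl group and is double-bonded to C7, a methylene end.

The step drawn here, read from left to right, is an uncatalysed transfer of two hydrogens from an alcohol to an imine.

Two bonds form, H5-C7 and H1-N8, and two break, H5-C5 and O1-H1. C5-O1 rises to a double bond and C7-N8 drops to a single bond.

Before any calculation, the forecaster reasoned from bond exchange that a carbon-nitrogen pi bond is traded for a carbon-oxygen pi bond. It reasoned that saturating a carbon-nitrogen double bond releases more energy than saturating an aryl aldehyde, so the exchange should be downhill. The forecaster argued that both partners must distort and that two strong bonds must stretch at once. The barrier should come from that distortion and stretching.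

Now we can put numbers on the saddle point. Unless something else is named, an energy here is an electronic energy at ωB97M-V/def2-TZVP on geometries from B3LYP-D3(BJ)/def2-SVP in the gas phase and a barrier is counted from the separated molecules. The calculation gives a barrier of 27.6 kcal/mol above the separated molecules, in electronic energy at ωB97M-V/def2-TZVP//B3LYP-D3(BJ)/def2-SVP in the gas phase. The blind forecast of 29.0 kcal/mol for the barrier in electronic energy above the separated molecules at ωB97M-V/def2-TZVP//B3LYP-D3(BJ)/def2-SVP in the gas phase lies 1.4 kcal/mol over the calculated value and counts as a hit.

That is our starting number, and the same saddle point takes other values as the kind of energy changes. Adding zero-point energy leaves a barrier of 25.3 kcal/mol above the separated molecules, in electronic energy with zero-point energy at ωB97M-V/def2-TZVP//B3LYP-D3(BJ)/def2-SVP in the gas phase. Enthalpy comes next, with a barrier of 24.6 kcal/mol above the separated molecules, in enthalpy at ωB97M-V/def2-TZVP//B3LYP-D3(BJ)/def2-SVP in the gas phase. Free energy brings a barrier of 37.1 kcal/mol above the separated molecules, in free energy (harmonic, 1 atm) at ωB97M-V/def2-TZVP//B3LYP-D3(BJ)/def2-SVP in the gas phase.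

The treatment of low modes after Grimme places each vibration's entropy between that of a harmonic oscillator and that of a free rotor, the closer to the rotor the softer the vibration, and it keeps zero-point energy and enthalpy harmonic. With that treatment the calculation arrives at a barrier of 38.6 kcal/mol above the separated molecules, in free energy (low modes after Grimme, 1 atm) at ωB97M-V/def2-TZVP//B3LYP-D3(BJ)/def2-SVP in the gas phase. The standard state is the remaining choice, with a barrier of 35.2 kcal/mol above the separated molecules, in free energy (harmonic, 1 M) at ωB97M-V/def2-TZVP//B3LYP-D3(BJ)/def2-SVP in the gas phase and a barrier of 36.7 kcal/mol above the separated molecules, in free energy (low modes after Grimme, 1 M) at ωB97M-V/def2-TZVP//B3LYP-D3(BJ)/def2-SVP in the gas phase.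

Next comes the level of theory. Here, keeping the structures of the saddle point and of the minima on both sides as B3LYP-D3(BJ)/def2-SVP gave them, the barrier in electronic energy above the separated molecules in the gas phase is 17.0 kcal/mol at B3LYP-D3(BJ)/def2-SVP, 19.5 kcal/mol at PBE0-D3(BJ)/def2-TZVP, 25.5 kcal/mol at ωB97X-D/def2-TZVP and 27.6 kcal/mol at ωB97M-V/def2-TZVP. Each of these can also be read against the geometry's own level. Set against B3LYP-D3(BJ)/def2-SVP, PBE0-D3(BJ)/def2-TZVP//B3LYP-D3(BJ)/def2-SVP raises the barrier, counted from the separated molecules, by 2.5 kcal/mol; both barriers are in electronic energy in the gas phase. In the same way, set against B3LYP-D3(BJ)/def2-SVP, ωB97X-D/def2-TZVP//B3LYP-D3(BJ)/def2-SVP raises the barrier, counted from the separated molecules, by 8.5 kcal/mol; both barriers are in electronic energy in the gas phase.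

Where does the step lead? This step has a reaction energy that comes to -4.3 kcal/mol between the minima at the two ends of the path, in electronic energy at ωB97M-V/def2-TZVP//B3LYP-D3(BJ)/def2-SVP in the gas phase. It also has a reaction energy that comes to -3.7 kcal/mol between the minima at the two ends of the path, in electronic energy at B3LYP-D3(BJ)/def2-SVP in the gas phase. It further shows a reaction energy that comes to -8.7 kcal/mol between the separate, relaxed molecules of the two sides, in electronic energy at ωB97M-V/def2-TZVP//B3LYP-D3(BJ)/def2-SVP in the gas phase. The blind forecast of -7.0 kcal/mol for the reaction energy in electronic energy between the separate, relaxed molecules of the two sides at ωB97M-V/def2-TZVP//B3LYP-D3(BJ)/def2-SVP in the gas phase lies 1.7 kcal/mol over the calculated value and counts as a hit.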